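The bonds to be made and broken are read by their atom labels off this reaction: `C[C@@:3]12[C@@H]3N[C@@H]3[C@@H:7]1[CH2:5]2>>C[C:3]1=[CH:5][CH2:7][C@H]2N[C@H]21`. A class here gathers steps in which the same bonds change; in this step a carbon-hydrogen bond forms, a carbon-carbon bond breaks, a carbon-hydrogen bond breaks and a carbon-carbon single bond becomes a double bond; its fellow members are steps that start from one molecule, from two public data sets, recomputed here. Membership goes by the changing bonds and by which of them share an atom, not by what else the molecule bears; the largest member has 10 non-hydrogen atoms. C7-H5 has to be made, C5-H5 and C3-C7 have to be broken, and C3-C5 rises to a double bond. The reactant is a single molecule, a tricycle with five carbons and one nitrogen in its rings. C3, C5 and C7 make up a three-membered carbon ring. C3-C7 is also an edge of a four-membered carbon ring, whose other two atoms are the carbons that carry the nitrogen. Those two carbons and the nitrogen form a three-membered ring, and the nitrogen bears one hydrogen. C3 carries the methyl group and no hydrogen, C7 carries one hydrogen, and C5 is a methylene carbon with H5 as one of its two hydrogens. H5 passes from C5 to C7, and at the saddle point the reacting atoms form a ring of four atoms. The product is an isomer of the reactant, and what is new in it is a five-membered carbon ring, opened out of the three- and four-membered carbon rings by the loss of C3-C7. That ring holds a double bond between C3, still bearing its methyl group, and C5, now with one hydrogen, while C7 is now a methylene carbon. The geometries come from B3LYP-D3(BJ)/def2-SVP; the barriers, electronic energies in the gas phase, count from the minimum at the reactant end of the path. From M06-2X/def2-TZVP to ωB97M-V/def2-TZVP this step's barrier goes from 60.9 kcal/mol to 58.7 kcal/mol: by -2.2 kcal/mol. In its class, 309 steps computed alike, the same change comes to +0.2 kcal/mol in the median and to between -1.6 kcal/mol and +1.3 kcal/mol in eight of ten: this step lies under the lower end of that span. A small median move, +0.2 kcal/mol: the allowance is what to mind; the barrier at ωB97M-V/def2-TZVP of a next step computed alike is estimated by its barrier at M06-2X/def2-TZVP with the class's median added, give or take 1.8 kcal/mol: it held in eight of ten or more of these steps. If nothing is added, this step's barrier at M06-2X/def2-TZVP is 2.2 kcal/mol off the one at ωB97M-V/def2-TZVP; once the median is added the distance is 2.4 kcal/mol (the sum: 61.1 kcal/mol): outside the allowance; for this one step adding the median widens the miss. This step belongs to the 309 steps counted.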